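`O=c1o[cH:6][cH:9][cH:8][c:3]1F.C[C:4]#[C:7]Br>>C[C:4]1=[C:7](Br)[C@@H:6]2OC(=O)[C@@:3]1(F)[CH:8]=[CH:9]2`

`O=c1o[cH:6][cH:9][cH:8][c:3]1F.C[C:4]#[C:7]c1ccccc1>>C[C:4]1=[C:7](c2ccccc2)[C@@H:6]2OC(=O)[C@@:3]1(F)[CH:8]=[CH:9]2`

As drawn, from left to right, either reaction is a Diels-Alder reaction of a 2-pyrone with an alkyne.

The single change between the two structures is the group on C7: a bromine atom in the bromo member, a phenyl group in the phenyl member. C7 is an alkyne carbon and one of the reacting atoms, and the group stands directly on it, on an atom that gains a bond. The other alkyne carbon, C4, carries a methyl group in either alkyne. The second partner is the same molecule in both reactions: a pyrone, a six-membered ring with one ring oxygen, a carbonyl group beside that oxygen, and a fluorine atom on the ring carbon next to the carbonyl carbon. That fluorinated carbon is C3; the ring runs on through C8 and C9 to C6, which is bonded to the ring oxygen. In both members, two bonds form, C3-C4 and C6-C7, and no bond breaks. C3-C8 drops to a single bond, and C9-C6 drops to a single bond. C8-C9 rises to a double bond, and the triple bond C4-C7 becomes a double bond. Each product is a bridged bicycle with C3 and C6 as bridgeheads, linked through C4 and C7, through C8 and C9, and through the lactone unit. The fluorine atom remains on C3, the methyl group on C4, and the varied group on C7.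

A gap is called only where it is larger than 1.0 kcal/mol; either member's barrier starts from the separated molecules; one set of geometries, from B3LYP-D3(BJ)/def2-SVP, serves both levels; the kind of energy and the medium stay the same throughout: electronic energy, in the gas phase.

At B3LYP-D3(BJ)/def2-SVP the calculation gives 15.7 kcal/mol for the bromo member and 17.3 kcal/mol for the phenyl member: the bromo member has the lower one, by 1.6 kcal/mol.

At B3LYP-D3(BJ)/def2-TZVP one finds a barrier of 19.1 kcal/mol for the bromo member and of 21.3 kcal/mol for the phenyl member: the two lie 2.2 kcal/mol apart, and the bromo member has the lower barrier.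

Going from B3LYP-D3(BJ)/def2-SVP to B3LYP-D3(BJ)/def2-TZVP, the barrier of the bromo member moves by +3.4 kcal/mol, that of the phenyl member by +4.0 kcal/mol; the phenyl member's barrier less the bromo member's makes a gap of +1.6 kcal/mol before the change and of +2.2 kcal/mol after, a move of 0.6 kcal/mol.

For the 533 pairs counted in this class, which 315 reactions make up, the sizes of the moves have these medians: 3.7 kcal/mol for a barrier, 0.5 kcal/mol for a gap; for eight of ten gaps the move is 1.0 kcal/mol or less; 344 of the pairs have a gap that is called at B3LYP-D3(BJ)/def2-SVP: at B3LYP-D3(BJ)/def2-TZVP the order is kept in 296 of these, turned round in none and too close to call in 48; this pair is among those counted.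

Should a further pair of this class come up, the gap at B3LYP-D3(BJ)/def2-TZVP is estimated as the gap at B3LYP-D3(BJ)/def2-SVP, plus or minus 1.0 kcal/mol in eight cases of ten; a barrier by itself moves by 3.7 kcal/mol in the median, at least twice as far as a gap (0.5 kcal/mol); these numbers are on the change of level alone, not on how true either level is.

This pair's own move of the gap, 0.6 kcal/mol, lies within the 1.0 kcal/mol of eight in ten; the order of the two holds, with the bromo member the lower at B3LYP-D3(BJ)/def2-SVP as at B3LYP-D3(BJ)/def2-TZVP.

How often such an estimate holds was counted on some computed cases of the class; for further cases it may hold less often.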